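`CC[c:7]1o[cH:1][cH:9][cH:4]1.CC(=O)OC[CH:8]=[O:3]`

What does trading the ethyl group on C7 of a furan for an acetamido group do to its cycloaddition with an aldehyde? I start from the drawings. The ethyl member runs as `CC[c:7]1o[cH:1][cH:9][cH:4]1.CC(=O)OC[CH:8]=[O:3]>>CC[C@:7]12O[C@H:1]([CH:9]=[CH:4]1)[O:3][C@H:8]2COC(C)=O`. The acetamido member starts from `CC(=O)Nc1ccco1` and meets the same aldehyde, `CC(=O)OCC=O`.

Reading the labels, C7 and C1 are the two ring carbons joined to the furan oxygen. The aldehyde carbon C8 bonds to C7, and the aldehyde oxygen O3 bonds to C1. Two bonds form, C7-C8 and C1-O3. In the product the old ring oxygen bridges C7 and C1, and C8 and O3 make another bridge between the same two atoms. C4-C9 rises to a double bond, while C8-O3 drops to a single bond.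

The group that varies stands directly on C7, an atom that gains a bond. Everything else in the two reactions is identical. That leaves three things I want to know. How high is each barrier? Does the group on C7 change the way the two new bonds share the work? And where does each step end?

For the energies, what follows is electronic energy at ωB97M-V/def2-TZVP on geometries from B3LYP-D3(BJ)/def2-SVP in the gas phase, with each barrier counted from the separated molecules, wherever nothing else is named. In the calculation, from the ethyl member to the acetamido member the barrier in electronic energy above the separated molecules at ωB97M-V/def2-TZVP//B3LYP-D3(BJ)/def2-SVP in the gas phase goes down by 3.8 kcal/mol, from 24.1 kcal/mol to 20.3 kcal/mol.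

Next I look at the transition states. In the ethyl member the reacting atoms form a ring of six atoms and the arrangement is exo, with acetoxymethyl as the reference group. In the acetamido member they also form a ring of six atoms, again exo with that reference group. The transition state is central in both members.

The varied group sits on C7. The bond to ask about next is C7-C8, and then its partner C1-O3. Bond orders are Wiberg bond orders in the IAO basis, at B3LYP-D3(BJ)/def2-SVP. Which of the two has come further with the acetamido group in place? The optimised structure settles it: C7-C8 is further along than C1-O3 at the transition state of the acetamido member. Set side by side, the two members are about the same in the mean share of their change in bond order that the two forming bonds have made, the share of its change in bond order that C7-C8 has made, the share of its change in bond order that C1-O3 has made and the synchronicity, all at the transition state.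

Where does each step end? Going through to the products, the reaction energy in electronic energy between the separate, relaxed molecules of the two sides at ωB97M-V/def2-TZVP//B3LYP-D3(BJ)/def2-SVP in the gas phase for the acetamido member, -3.7 kcal/mol, is lower than that for the ethyl member, -0.8 kcal/mol.

One last check concerns the barriers from the geometry calculation: the barrier in electronic energy above the separated molecules at B3LYP-D3(BJ)/def2-SVP in the gas phase for the acetamido member, 16.9 kcal/mol, is lower than that for the ethyl member, 22.0 kcal/mol.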